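A forecaster working blind had the drawn structures, the bonds that change, the level, the medium and the question, and it had no number from the calculation: no energy, no length and no charge. The reaction as drawn is `CC(C)(C)[S-:2].Fc1ccc([CH2:5][Br:4])cc1>>CC(C)(C)[S:2][CH2:5]c1ccc(F)cc1.[Br-:4]`. As drawn, from left to right, this step is a bimolecular nucleophilic substitution of an alkyl halide by an anion. Partner A is `CC(C)(C)[S-:2]`, which bears S2, and partner B is `Fc1ccc([CH2:5][Br:4])cc1`, which bears Br4 and C5. In the drawing, S2 carries the formal negative charge and is joined to a tert-butyl group. C5 is a methylene carbon that stands between the ring and Br4, and a fluorine sits para to that methylene on the ring. S2-C5 forms and C5-Br4 breaks.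

The forecaster reasoned that the thiolate sulfur would be a soft, highly polarizable nucleophile and that bromide would be a good leaving group. It expected S2 to attack C5 from the side opposite Br4, with C5-Br4 stretching in the same concerted motion and with inversion at C5. The forecaster thought that a polar aprotic continuum should make the step facile. The forecaster argued that the ring should help further by delocalizing the partial positive charge at C5. The forecaster judged that the para fluorine should change the barrier only slightly. The tert-butyl group on sulfur was thought to raise the barrier somewhat, and attack at a primary carbon was thought to keep that cost tolerable. The forecaster assumed that the continuum would stabilise the localized thiolate charge more than the delocalized transition state. The forecaster inferred one value for the barrier from these points. The forecaster reasoned that a large sulfur atom should give a stretched S2-C5 distance at the transition state, and it expected C5-Br4 to lengthen from its normal value. The forecaster concluded that a synchronous substitution of this kind should have a central transition state.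

The computed path comes next. The path has a single stage. Its saddle point carries a single imaginary frequency of 283i cm-1. Of the stretching of the two forming and breaking bonds in the imaginary mode, S2-C5 makes up 51%, and of the stretching of the two forming and breaking bonds in the imaginary mode, C5-Br4 makes up 49%.

For the energies, the level is ωB97M-V/def2-TZVP//B3LYP-D3(BJ)/ma-def2-SVP (with p functions on hydrogen) in a conductor-like polarizable continuum model of acetonitrile and the energies are given in electronic energy, unless something else is named; a barrier is counted from the separated molecules; the geometries were optimised in that medium too. The calculation gives a barrier in electronic energy above the separated molecules at ωB97M-V/def2-TZVP//B3LYP-D3(BJ)/ma-def2-SVP (with p functions on hydrogen) in a conductor-like polarizable continuum model of acetonitrile that comes to 5.4 kcal/mol. The blind forecast of 12.0 kcal/mol for the barrier in electronic energy above the separated molecules at ωB97M-V/def2-TZVP//B3LYP-D3(BJ)/ma-def2-SVP (with p functions on hydrogen) in a conductor-like polarizable continuum model of acetonitrile came out 6.6 kcal/mol too high. In the shape of the saddle point, the electronic distortion energy of partner B at B3LYP-D3(BJ)/ma-def2-SVP (with p functions on hydrogen) in a conductor-like polarizable continuum model of acetonitrile, 6.3 kcal/mol, is larger than that of partner A, 0.0 kcal/mol. Set against that stands an electronic interaction energy of -5.6 kcal/mol between the two distorted partners at the transition state at B3LYP-D3(BJ)/ma-def2-SVP (with p functions on hydrogen) in a conductor-like polarizable continuum model of acetonitrile. Of the two frontier pairings, the gap from the HOMO of partner B to the LUMO of partner A at B3LYP-D3(BJ)/ma-def2-SVP (with p functions on hydrogen), 7.2 eV, is larger than the gap from the HOMO of partner A to the LUMO of partner B at B3LYP-D3(BJ)/ma-def2-SVP (with p functions on hydrogen), 3.4 eV. Across the whole step the calculation records a reaction energy in electronic energy between the separate, relaxed molecules of the two sides at ωB97M-V/def2-TZVP//B3LYP-D3(BJ)/ma-def2-SVP (with p functions on hydrogen) in a conductor-like polarizable continuum model of acetonitrile that comes to -40.3 kcal/mol.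

Now the geometry of the two bonds. The optimised structures have S2-C5 at 1.84 Å at the product end of the path and S2-C5 at 2.91 Å at the transition state. The forecast of 2.55 Å for S2-C5 came out 0.36 Å too short. The bond to bromine appears with C5-Br4 at 2.02 Å at the reactant end of the path and C5-Br4 at 2.32 Å at the transition state. The forecast of 2.40 Å for C5-Br4 came out 0.08 Å too long, which counts as a hit.

How much electron density has moved, and how far have the bonds come? Here by bond order is meant the Wiberg bond order in the IAO basis, by charge the IAO charge, at B3LYP-D3(BJ)/ma-def2-SVP (with p functions on hydrogen). The attacking atom is assigned a charge of -0.92 e on S2 at the reactant end of the path and a charge of -0.72 e on S2 at the transition state. The leaving atom is assigned a charge of -0.16 e on Br4 at the reactant end of the path and a charge of -0.48 e on Br4 at the transition state. Between the partners, partner A has given up 0.23 e of charge at the transition state, and partner B has taken up 0.23 e of charge at the transition state. The saddle point has an S2-C5 bond order of 0.22 at the transition state and a C5-Br4 bond order of 0.58. S2-C5 has made 22% of its change in bond order, and C5-Br4 has made 37% of its change in bond order. On average the two forming and breaking bonds stand at 29% of their change in bond order, with a synchronicity of 0.74 at the transition state. The blind forecast that the transition state would be central does not hold: this is an early transition state.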